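A: Start with what is drawn. The reactant is `[H]/[N:7]=[N:1]/C(N)=[C:4](/O)[O:5]C`. C4 carries a hydroxyl group and the methoxy oxygen O5, and it is double-bonded to the carbon that bears the amino group. That carbon is joined to N1, and N1 is double-bonded to N7, which carries one hydrogen.

B: And the product?

A: It is `[H]/[O+]=[C-:4]/C(=[NH2+])[N:1]([NH-:7])[O:5]C`. The methoxy group now sits on N1. C4 is drawn with a negative charge next to a positively charged oxygen, the amino nitrogen is drawn positive, and N7 is drawn negative.

B: Then two bonds change as drawn.

A: Yes. C4-O5 breaks and O5-N1 forms. The reacting atoms make a ring of four atoms at the transition state: C4, the amino-bearing carbon, N1 and O5.

B: What would one say from the structures alone?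

A: The forecaster reasoned that the oxygen has to bridge across the middle carbon, an arrangement it thought unfavourable for such a shift. The forecaster judged that the charge separation drawn in the product should be costly without a surrounding medium. It reasoned that the step should therefore run strongly uphill, so the transition state should lie close to the product.

B: And the sequence of the two bonds?

A: The forecaster expected the old bond to stretch first. It pictured the oxygen then swinging over as a weakly bound fragment, and it thought the bond to nitrogen would close only afterwards. The path should thus show two stages through one transition state, in the forecaster's view. The forecaster argued that the barrier should exceed that of ordinary hydrogen shifts, because the migrating group was thought to be heavy and electron-rich.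

B: Then let us walk the path. State the conventions.

A: For everything that comes, energies are given in electronic energy at B3LYP-D3(BJ)/def2-SVP in the gas phase, unless something else is named, and a barrier is counted from the minimum at the reactant end of the path. Also, bond orders are Wiberg bond orders in the IAO basis.

B: Where do the methoxy oxygen and its two partners stand in the opening part of the stretch?

A: The calculation gives a point there: at 25% of the stretch of the path in which the bonds change the electronic energy at B3LYP-D3(BJ)/def2-SVP in the gas phase is 41.7 kcal/mol above the minimum at the reactant end of the path, with O5-N1 at 2.19 Å (bond order 0.09), C4-O5 at 1.54 Å (0.85).

B: Next I would look at the same two distances at the far end, where the oxygen should have changed hands.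

A: There at 99% of that stretch the energy is 84.4 kcal/mol, with O5-N1 at 1.44 Å (bond order 0.86), C4-O5 at 2.68 Å (0.02).

B: Where between those points is the top?

A: In the calculation the transition state comes at 78% of the stretch of the path in which the bonds change. On the position: the blind forecast that the transition state would be late holds: judged by how far the bond changes have come, the transition state is late.

B: Which bond is where along the way?

A: The calculation finds that C4-O5 reaches half of its change at 46% of the stretch of the path in which the bonds change, and O5-N1 reaches half of its change at 65% of that stretch. On the sequence: the blind forecast that C4-O5 would change before O5-N1 along the path holds: along the path O5-N1 lags behind C4-O5.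

B: Does the path break into separate parts?

A: On the shape: the forecast that the path would run in two stages does not hold: the path runs in one stage.

B: How high is the top?

A: The calculation gives a barrier in electronic energy above the minimum at the reactant end of the path at B3LYP-D3(BJ)/def2-SVP in the gas phase that comes to 88.8 kcal/mol. On the same geometries it gives a barrier in electronic energy above the minimum at the reactant end of the path at ωB97M-V/def2-TZVP//B3LYP-D3(BJ)/def2-SVP in the gas phase that comes to 90.7 kcal/mol.

B: And the height named beforehand?

A: On the barrier: the blind forecast of 55.0 kcal/mol for the barrier in electronic energy above the minimum at the reactant end of the path at B3LYP-D3(BJ)/def2-SVP in the gas phase was 33.8 kcal/mol too low.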